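What could the forecaster see? It saw the structures and the bonds that change between them. It saw no energy, no distance and no bond order. The step as drawn is `CC[CH:6]=[N+:3]=[N-:9].C[C:8](C(=O)C(F)(F)F)=[CH2:1]>>CC[C@@H:6]1[N:3]=[N:9][C@@:8](C)(C(=O)C(F)(F)F)[CH2:1]1`. The step drawn here, read from left to right, is a 1,3-dipolar cycloaddition of a diazo compound to an alkene. Partner A is `CC[CH:6]=[N+:3]=[N-:9]`, which bears N3, C6 and N9, and partner B is `[CH2:1]=[C:8](C)C(=O)C(F)(F)F`, which bears C1 and C8.

The drawing alone settles a few things. Two bonds form, C6-C1 and N9-C8. In the product, C6, N3, N9, C8 and C1 stand in one ring of five atoms. C8 carries a methyl group and a ketone bearing a trifluoromethyl group, C1 is a methylene end, and C6 carries an ethyl group. The drawing leaves three questions open: how long the new bonds are at the saddle point, how high that point lies, and where it falls on the path.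

The forecaster reasoned that the ketone would make the alkene strongly electron-poor. It expected the main orbital contact to join the filled orbital of partner A at C6 with the empty orbital of partner B at C1. The forecaster reasoned that N9-C8 would form more slowly because C8 would become quaternary in the product. Both new bonds were expected to be still long at the saddle point, with N9-C8 clearly the longer of the two. The forecaster reasoned that the barrier should include the entropic cost of organizing the two partners into a cyclic array. The forecaster concluded that the polarized pair and the exothermic ring closure should favour an early saddle point.

Now the test, beginning with the distances. For the carbon-carbon contact, the calculation finds a C6-C1 distance of 2.15 Å at the transition state. The forecast of 2.20 Å for C6-C1 came out 0.05 Å too long, which counts as a hit. The optimised structure has, at the other end of the ring, an N9-C8 distance of 2.54 Å. The forecast of 2.75 Å for N9-C8 came out 0.21 Å too long.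

How high does the saddle point lie? Unless something else is named, barriers are counted from the complex of the two partners and given in free energy (harmonic, 1 atm), in the gas phase, at ωB97M-V/def2-TZVP//B3LYP-D3(BJ)/def2-SVP. The computed climb is a 13.3 kcal/mol barrier above the complex of the two partners, in free energy (harmonic, 1 atm) at ωB97M-V/def2-TZVP//B3LYP-D3(BJ)/def2-SVP in the gas phase. The blind forecast of 16.0 kcal/mol for the barrier in free energy (harmonic, 1 atm) above the complex of the two partners at ωB97M-V/def2-TZVP//B3LYP-D3(BJ)/def2-SVP in the gas phase came out 2.7 kcal/mol too high. The step as a whole comes to a reaction energy of -25.5 kcal/mol between the minima at the two ends of the path, in free energy (harmonic, 1 atm) at ωB97M-V/def2-TZVP//B3LYP-D3(BJ)/def2-SVP in the gas phase.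

What does reaching the saddle point cost each partner in distortion? The electronic distortion energy of partner B at B3LYP-D3(BJ)/def2-SVP in the gas phase, 6.6 kcal/mol, is smaller than that of partner A, 12.6 kcal/mol. The contact itself comes out as an electronic interaction energy of -18.8 kcal/mol between the two distorted partners at the transition state at B3LYP-D3(BJ)/def2-SVP in the gas phase.

Distances alone leave open how much of each bond exists at this point, so bond orders have to be consulted. Bond orders are Wiberg bond orders in the IAO basis and charges are IAO charges, at B3LYP-D3(BJ)/def2-SVP. The saddle point carries a bond order of 0.39 for C6-C1 at the transition state and a bond order of 0.17 for N9-C8. The bonds present from the start have their own values there: a bond order of 1.26 for C6-N3, a bond order of 2.35 for N3-N9 and a bond order of 1.49 for C1-C8. In terms of progress, C6-C1 has made 38% of its change in bond order, and N9-C8 has made 17% of its change in bond order. On average the two forming bonds stand at 28% of their change in bond order.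

Where on the path, then, does this point fall? The blind forecast that the transition state would be early holds: the saddle point is early.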